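`C=C/[CH:2]=[N+:6](/C)[CH2-:3].O=C[CH:5]=[CH2:9]`

Let us start with the ring: the reacting atoms C2, N6, C3, C5 and C9 make a ring of five atoms. We write the step out as drawn: `C=C/[CH:2]=[N+:6](/C)[CH2-:3].O=C[CH:5]=[CH2:9]>>C=C[C@@H:2]1[N:6](C)[CH2:3][C@H:5](C=O)[CH2:9]1`. As drawn, from left to right, this step is a 1,3-dipolar cycloaddition of an azomethine ylide to an alkene.

Let us take the drawing slowly, atom by atom. Reading along the left-hand molecule, C2 carries a vinyl group and is drawn double to N6. N6 bears a methyl group and a formal positive charge, and a single bond joins it to C3, a methylene end with a formal negative charge. In the other molecule, C9 is a terminal methylene drawn double to C5, and C5 carries the formyl group. Now the right-hand side: C2 is joined to C9 and C3 to C5, N6 carries no formal charge, the vinyl group still stands on C2 and the formyl group on C5. Two bonds form, C2-C9 and C3-C5, and a ring of five atoms closes. C2-N6 drops to a single bond, and C9-C5 drops to a single bond. The transition state we follow is exo, with the formyl group s-trans to the reacting C9-C5 double bond.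

Two conventions come next. The setting, unless another is named: electronic energy, B3LYP-D3(BJ)/def2-SVP, the gas phase, with a barrier measured from the complex of the two partners. By bond order is meant the Wiberg bond order in the IAO basis, by charge the IAO charge.

We keep our eyes on the pairs C2 and C9, C3 and C5, which carry the new bonds. 24% into the stretch of the path in which the bonds change, the electronic energy at B3LYP-D3(BJ)/def2-SVP in the gas phase stands at 1.8 kcal/mol above the complex of the two partners; C2-C9 is 2.39 Å long (bond order 0.27), C3-C5 is 2.54 Å long (0.19).

How high is the barrier on this path? The calculation gives a barrier of 1.8 kcal/mol at B3LYP-D3(BJ)/def2-SVP in the gas phase, in electronic energy, above the complex of the two partners. Right beside it stands a barrier of 1.5 kcal/mol at ωB97M-V/def2-TZVP//B3LYP-D3(BJ)/def2-SVP in the gas phase, in electronic energy, above the complex of the two partners.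

Where on the stretch does the transition state lie? The transition state lies at 27% of the stretch of the path in which the bonds change. And what do the bond changes say of its position? Judged by how far the bond changes have come at the transition state, 21% on average (under 40% early, over 60% late), the transition state is early; the per cent of the stretch says where it lies on the way, which is another measure. Along the path the bonds change in one stage.

Where do C2 and C9, and C3 and C5, stand on the product side of the saddle point? 76% into the stretch of the path in which the bonds change, the electronic energy at B3LYP-D3(BJ)/def2-SVP in the gas phase stands at 22.9 kcal/mol below the complex of the two partners; C2-C9 is 1.73 Å long (bond order 0.87), C3-C5 is 1.97 Å long (0.71). At 76% of that stretch the path is not yet at its end: the energy there lies 26.1 kcal/mol above the minimum at the product end of the path. For the step as drawn, the calculation has a -49.0 kcal/mol reaction energy at B3LYP-D3(BJ)/def2-SVP in the gas phase, in electronic energy, between the minima at the two ends of the path. For steps of this kind the more reliable ωB97M-V/def2-TZVP puts the reaction energy about 9 kcal/mol lower than B3LYP-D3(BJ)/def2-SVP does, which would make it about -58 kcal/mol for this step.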